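As drawn, the bromo member joins the diene `C=CC(=C)Br` to `CO/C=C/[N+](=O)[O-]`, and the methyl member joins the diene `C=CC(=C)C` to the same partner. The atoms are numbered as in `Br[C:6]([CH:4]=[CH2:2])=[CH2:8].CO/[CH:9]=[CH:5]/[N+](=O)[O-]>>CO[C@@H:9]1[CH2:2][CH:4]=[C:6](Br)[CH2:8][C@H:5]1[N+](=O)[O-]`. On the second partner C9 carries the methoxy group and C5 the nitro group, each directly on an atom that forms a new bond. The new bonds C2-C9 and C8-C5 close a six-membered ring in the product. In the same step C2-C4 drops to a single bond, C6-C8 drops to a single bond, C9-C5 drops to a single bond and C4-C6 rises to a double bond. The transition state of each member is exo, with the reacting atoms in a ring of six.

The one change lies at C6: bromine in one member, a methyl group in the other. C6 takes part in neither new bond. It stands directly next to C8, and two bonds from C2 by way of C4.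

The forecaster reasoned that the methyl group would act as a mild donor and would raise the energy of the diene's filled frontier orbital. The forecaster thought that bromine would donate weakly through its lone pairs but would also withdraw inductively and dampen the diene's nucleophilicity. The forecaster judged that the inductive effect should outweigh the donation, so the bromo diene should be the poorer partner and the methyl member should have the lower barrier. The forecaster reasoned that both groups stood remote from the bond at C2 and that a dispersion contact of bromine with the dienophile would narrow the gap.

The level is ωB97M-V/def2-TZVP//B3LYP-D3(BJ)/def2-SVP in the gas phase and the energies are given in electronic energy, unless something else is named; a barrier is counted from the separated molecules. As to the order of the two barriers, the blind forecast that the methyl member would have the lower barrier does not hold: the barrier in electronic energy above the separated molecules at ωB97M-V/def2-TZVP//B3LYP-D3(BJ)/def2-SVP in the gas phase for the bromo member, 21.9 kcal/mol, is lower than that for the methyl member, 23.5 kcal/mol. The blind forecast of 1.5 kcal/mol for the gap by which the methyl member would lie below the other, both barriers taken in electronic energy above the separated molecules at ωB97M-V/def2-TZVP//B3LYP-D3(BJ)/def2-SVP in the gas phase, came out 3.1 kcal/mol too large. Set side by side, the barrier in electronic energy above the separated molecules at ωB97M-V/def2-TZVP//B3LYP-D3(BJ)/def2-SVP in the gas phase of the bromo member lies 1.6 kcal/mol below that of the methyl member.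

The transition states come next. The bond orders are of Wiberg's kind, in the IAO basis and the charges are IAO charges, at B3LYP-D3(BJ)/def2-SVP. The substituent stands next to C8. The bonds to ask about are C8-C5 and, at the other terminus of the diene, C2-C9. For the bromo member, C2-C9 and C8-C5 are about equally far along at the transition state of the bromo member. Across the pair, the two members are about the same in the share of its change in bond order that C2-C9 has made, the share of its change in bond order that C8-C5 has made, the charge on C2, the charge on C8, the charge on C9 and the charge on C5, all at the transition state. On the position along the path, the transition state is early in both members. At the end of the step, the reaction energy in electronic energy between the separate, relaxed molecules of the two sides at ωB97M-V/def2-TZVP//B3LYP-D3(BJ)/def2-SVP in the gas phase for the methyl member, -46.1 kcal/mol, and that for the bromo member, -45.7 kcal/mol, are about the same. For the level used to locate the structures, the barrier in electronic energy above the separated molecules at B3LYP-D3(BJ)/def2-SVP in the gas phase for the methyl member, 16.4 kcal/mol, is higher than that for the bromo member, 14.7 kcal/mol.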